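`CC(=O)[N-:4][N+:8](C)=[CH2:9].N#C[CH:5]=[CH2:7]>>CC(=O)[N:4]1[N:8](C)[CH2:9][CH2:7][C@@H:5]1C#N`

`CC(=O)[N-:4][N+:8](C)=[CH2:9].C[CH:5]=[CH2:7]>>CC(=O)[N:4]1[N:8](C)[CH2:9][CH2:7][C@H:5]1C`

As drawn, from left to right, either reaction is a 1,3-dipolar cycloaddition of an azomethine imine to an alkene.

Both reactions start from the same azomethine imine: N4 carries an acetyl group and a formal negative charge, N8 carries a methyl group and a formal positive charge, and N8 is double-bonded to the methylene carbon C9. The partner in each case is a terminal alkene, with C7 as its methylene end and C5 as its substituted carbon. In the cyano member and in the methyl member alike, two bonds form, C9-C7 and N4-C5, and no bond breaks. C9-N8 drops to a single bond, and C7-C5 drops to a single bond. The one group that is changed stands directly on C5, an atom that gains a bond in the reaction. The alkene of the cyano member is acrylonitrile, with a cyano group on C5; the alkene of the methyl member is propene, with a methyl group on C5. Each product holds a saturated five-membered ring with two neighbouring nitrogen atoms. The ring runs N4, N8, C9, C7, C5 and back to N4. It bears the acetyl group on N4, a methyl group on N8 and the changed group on C5.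

Electronic energy and the level B3LYP-D3(BJ)/def2-SVP apply to every barrier here; no structure is optimised anew in the solvent model: the geometries are the gas-phase ones; which barrier is the lower is said only for gaps over 1.0 kcal/mol; the two barriers have the same kind of zero: the separated molecules.

In the gas phase one finds a barrier of 2.9 kcal/mol for the cyano member and of 5.7 kcal/mol for the methyl member, a gap of 2.8 kcal/mol with the cyano member as the lower.

The cyano member comes to a barrier of 3.4 kcal/mol in a conductor-like polarizable continuum model of toluene, the methyl member to one of 6.8 kcal/mol: the two lie 3.4 kcal/mol apart, and the cyano member has the lower barrier.

The cyano member's barrier moves by +0.5 kcal/mol from the gas phase to the conductor-like model of toluene, the methyl member's by +1.1 kcal/mol; with its sign, as the methyl member's barrier less the cyano member's, the gap reads +2.8 kcal/mol and then +3.4 kcal/mol: a move of 0.6 kcal/mol.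

For the 105 pairs counted in this class, which 134 reactions make up, a gap moves by 0.4 kcal/mol in the median where a barrier moves by 2.2 kcal/mol (sizes alone), and by 0.7 kcal/mol or less in eight pairs of ten; of the 79 pairs whose gap is called in the gas phase, the order in the conductor-like model of toluene is the same in 76, the reverse in none and too close to call in 3; the class's count takes in this pair too.

When a further pair of the class is taken up, the gap in the gas phase carries over to the conductor-like model of toluene as it is, within 0.7 kcal/mol in eight cases of ten; the barriers themselves move at least twice as far: 2.2 kcal/mol in the median against 0.4 kcal/mol; these numbers are on the change of medium alone, not on how true the continuum model is.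

Worked on this pair: a move of 0.6 kcal/mol, within the allowance of 0.7 kcal/mol; the order of the two holds, with the cyano member the lower in the gas phase as in the conductor-like model of toluene.

How often such an estimate holds was counted on some computed cases of the class; for further cases it may hold less often.

The members are compared by their exo transition states, and the endo ones are left out.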